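`CCC1(C)C[C:8](=[O+:7][O-:6])C1`

How far along is the new bond from O6 to C8 when the saddle point is reached?

The step as drawn is `CCC1(C)C[C:8](=[O+:7][O-:6])C1>>CCC1(C)C[C:8]2(C1)[O:7][O:6]2`.

As drawn, from left to right, this step is a closure of a carbonyl oxide to a dioxirane.

C8 belongs to a four-membered carbon ring and is bonded to two methylene groups. The ring carbon opposite C8 carries a methyl and an ethyl group, two bonds away from C8. C8 is doubly bonded to O7, which bears the positive formal charge, and O7 is singly bonded to O6, which bears the negative one. C8-O6 forms and C8-O7 drops to a single bond, while O6 stays bonded to O7, so a three-membered ring of C8, O7 and O6 closes, sharing C8 with the four-membered ring.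

What has to be known? How long is the forming bond at the saddle point, and how much bond order has it acquired? Here, bond orders are Wiberg bond orders in the IAO basis and charges are IAO charges, at B3LYP-D3(BJ)/def2-SVP. The optimised saddle point shows C8-O6 measuring 1.97 Å at the transition state, against C8-O6 measuring 1.38 Å at the product end of the path. Its bonding is given by a bond order of 0.37 for C8-O6 at the transition state, and C8-O6 stands at 11% of its change in bond order. At the same point the link to O7 shows a bond order of 1.37 for C8-O7.

Where on the path does this structure lie? The transition state is early, and along the path the bonds change in one stage.

What happens to the charges at the two ends of the forming bond? The calculation places 0.31 e on C8 at the reactant end of the path and 0.43 e on C8 at the transition state. At the other end it places -0.46 e on O6 at the reactant end of the path and -0.43 e on O6 at the transition state.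

What does the climb cost? For the energies, energies are given in electronic energy at ωB97M-V/def2-TZVP//B3LYP-D3(BJ)/def2-SVP in the gas phase and a barrier is counted from the reactant at its lowest located minimum, unless something else is named. The closure has to pass a 17.0 kcal/mol barrier at ωB97M-V/def2-TZVP//B3LYP-D3(BJ)/def2-SVP in the gas phase, in electronic energy, above the reactant at its lowest located minimum.

Does a polar continuum alter that climb? The barrier, counted from the reactant at its lowest located minimum, moves by 0.0 kcal/mol on the way from the gas phase into the SMD (solvation model based on density) continuum model of acetonitrile, at B3LYP-D3(BJ)/def2-SVP, in electronic energy: the two values count as about the same.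

Where does the step end? The path arrives at `CCC1(C)CC2(C1)OO2`, with a reaction energy of -25.1 kcal/mol at ωB97M-V/def2-TZVP//B3LYP-D3(BJ)/def2-SVP in the gas phase, in electronic energy, between the reactant and the product, each at its lowest located minimum.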